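Read off `C/[CH:1]=[N+:2](/C)[O-:6].C[C:7](C)=[CH:3]C(F)F>>C[C@@H:1]1[N:2](C)[O:6][C:7](C)(C)[C@@H:3]1C(F)F`, the bonds to make are C1-C3 and O6-C7. Neither of the other two reacting pairs comes apart: C1-N2 drops to a single bond, and C3-C7 drops to a single bond.

As drawn, from left to right, this step is a 1,3-dipolar cycloaddition of a nitrone to an alkene.

What do the partners bring to the new bonds? C1 carries a methyl group and is joined to N2, which carries a second methyl group and O6. On the other molecule, C7 carries two methyl groups and C3 carries the difluoromethyl group. C1 joins C3 and O6 joins C7, so a five-membered ring closes in the product, with N2 and O6 as its neighbouring heteroatoms.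

Where does the path between these structures have its saddle point? The search for it, and for the minima on both sides, was carried out at B3LYP-D3(BJ)/def2-SVP in gas phase. At the saddle point the reacting atoms form a ring of five atoms, and the arrangement is exo. Every other level in this text is a single point on those same structures.

That leaves the energies open. How high is the barrier, what is the reaction energy, and how far do these numbers differ from one level to the next? Energies are given in electronic energy at B3LYP-D3(BJ)/def2-SVP in the gas phase and a barrier is counted from the separated molecules, unless something else is named.

So how high is the barrier at the level of the optimisation? The calculation gives a barrier of 7.7 kcal/mol in electronic energy above the separated molecules at B3LYP-D3(BJ)/def2-SVP in the gas phase. Between the two ends of the step stands a -31.8 kcal/mol reaction energy in electronic energy between the separate, relaxed molecules of the two sides at B3LYP-D3(BJ)/def2-SVP in the gas phase.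

What does another functional make of the same structures, with the basis set kept? On those geometries, PBE0-D3(BJ)/def2-SVP comes out with a barrier of 7.4 kcal/mol in electronic energy above the separated molecules at PBE0-D3(BJ)/def2-SVP//B3LYP-D3(BJ)/def2-SVP in the gas phase. For the two ends of the step it has a -38.1 kcal/mol reaction energy in electronic energy between the separate, relaxed molecules of the two sides at PBE0-D3(BJ)/def2-SVP//B3LYP-D3(BJ)/def2-SVP in the gas phase. Going from B3LYP-D3(BJ)/def2-SVP to PBE0-D3(BJ)/def2-SVP//B3LYP-D3(BJ)/def2-SVP, in electronic energy in the gas phase, moves the barrier, counted from the separated molecules, by 0.3 kcal/mol: the two values count as about the same.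

And with that functional kept and the basis set exchanged? Here the structures carry a barrier of 14.0 kcal/mol in electronic energy above the separated molecules at PBE0-D3(BJ)/def2-TZVP//B3LYP-D3(BJ)/def2-SVP in the gas phase. The two ends of the step are separated by a -30.1 kcal/mol reaction energy in electronic energy between the separate, relaxed molecules of the two sides at PBE0-D3(BJ)/def2-TZVP//B3LYP-D3(BJ)/def2-SVP in the gas phase. Going from B3LYP-D3(BJ)/def2-SVP to PBE0-D3(BJ)/def2-TZVP//B3LYP-D3(BJ)/def2-SVP, in electronic energy in the gas phase, raises the barrier, counted from the separated molecules, by 6.3 kcal/mol.

One level remains, ωB97X-D/def2-SVP, which returns to the basis set of the optimisation with a third functional. What does it give? On those geometries it yields a barrier of 10.1 kcal/mol in electronic energy above the separated molecules at ωB97X-D/def2-SVP//B3LYP-D3(BJ)/def2-SVP in the gas phase. Across the step it has a -38.4 kcal/mol reaction energy in electronic energy between the separate, relaxed molecules of the two sides at ωB97X-D/def2-SVP//B3LYP-D3(BJ)/def2-SVP in the gas phase. Going from B3LYP-D3(BJ)/def2-SVP to ωB97X-D/def2-SVP//B3LYP-D3(BJ)/def2-SVP, in electronic energy in the gas phase, raises the barrier, counted from the separated molecules, by 2.4 kcal/mol.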